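`c1cc([C:2]([CH:3]=[C:10]=[O:4])=[O:5])ccn1.C[C:6]#[CH:7]>>C[c:6]1[o:5][c:2](-c2ccncc2)[cH:3][c:10](=[O:4])[cH:7]1`

`c1cc([C:2]([CH:3]=[C:10]=[O:4])=[O:5])ccn1.CO[C:6]#[CH:7]>>CO[c:6]1[o:5][c:2](-c2ccncc2)[cH:3][c:10](=[O:4])[cH:7]1`

The two reactions shown share their class: either one, taken from left to right as drawn, is a [4+2] cycloaddition of an alpha-oxoketene with an alkyne to a 4H-pyran-4-one.

One group changes between the two structures: a methyl group in the methyl member, a methoxy group in the methoxy member. On the left-hand side of each reaction stand two separate molecules. One is the ketene, with a pyridine ring on the carbonyl carbon C2, which is double-bonded to O5 and single-bonded to C3; C3 carries one hydrogen and is double-bonded to C10, and C10 is double-bonded to O4. The other is the alkyne, with C6 triple-bonded to C7, and C7 carrying a hydrogen. On the right-hand side stands one molecule, with a six-membered ring made of O5, C2, C3, C10, C7 and C6, and with O4 as a carbonyl oxygen on C10. Two bonds are new: O5-C6 and C10-C7. No pair of bonded atoms comes apart. Written with localised bonds, O5-C2 drops to a single bond, C3-C10 drops to a single bond, C2-C3 rises to a double bond, and C6-C7 is a double bond on the right-hand side. The changed group sits directly on C6, an atom whose bonds change: on the left-hand side that atom is an alkyne carbon, and on the right-hand side a ring carbon bonded to O5 and C7. In the methoxy member the group is attached to C6 through its oxygen.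

Right-hand side less left-hand side, taken between the separate, relaxed molecules of the two sides: that is either member's reaction energy; neither the kind of energy nor the medium changes: each number is an electronic reaction energy in the gas phase; reaction energies are ranked with their signs, the more negative being the lower, and not ranked at 1.0 kcal/mol or less apart; structures are not part of the comparison: reactants and products are those optimised at B3LYP-D3(BJ)/def2-SVP for both levels.

At B3LYP-D3(BJ)/def2-SVP the methyl member shows a reaction energy of -64.2 kcal/mol, the methoxy member one of -76.5 kcal/mol: a difference of 12.3 kcal/mol, and the methoxy member lies lower.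

The methyl member's reaction energy at B3LYP-D3(BJ)/def2-TZVP amounts to -57.0 kcal/mol, the methoxy member's to -69.4 kcal/mol; the two differ by 12.4 kcal/mol, with the methoxy member the lower.

The difference, the methoxy member's reaction energy less the methyl member's, is itself a reaction energy: that of a formal exchange, the methoxy member's reaction run forwards and the methyl member's run backwards.

The methyl member's reaction energy shifts by +7.2 kcal/mol between B3LYP-D3(BJ)/def2-SVP and B3LYP-D3(BJ)/def2-TZVP; the methoxy member's shifts by +7.1 kcal/mol; the difference reads -12.3 kcal/mol at B3LYP-D3(BJ)/def2-SVP and -12.4 kcal/mol at B3LYP-D3(BJ)/def2-TZVP and so changes by 0.1 kcal/mol.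

Within the class (335 counted pairs from 231 reactions), the median shift of a reaction energy is 7.8 kcal/mol in size, the median change of a difference 0.3 kcal/mol; eight in ten differences change by 0.7 kcal/mol or less; a lower member is named at B3LYP-D3(BJ)/def2-SVP in 218 pairs; at B3LYP-D3(BJ)/def2-TZVP that member stays lower in 211, gives way in none, and the call is too close in 7; the pairs counted for the class include this pair.

On a further pair from this class, estimate the difference at B3LYP-D3(BJ)/def2-TZVP by the one at B3LYP-D3(BJ)/def2-SVP; eight times out of ten the two lie within 0.7 kcal/mol; the lower member stays the lower in 211 of 218 pairs that can be ranked; for a single reaction energy the median shift is 7.8 kcal/mol: at least twice a difference's 0.3 kcal/mol; what is measured is the change of level, not the error of either level.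

Held against that rule, this pair's difference changes by 0.1 kcal/mol, within the rule's 0.7 kcal/mol; and the methoxy member keeps the lower reaction energy from B3LYP-D3(BJ)/def2-SVP to B3LYP-D3(BJ)/def2-TZVP.

How often such an estimate holds was counted on some computed cases of the class; for further cases it may hold less often.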